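`[NH:11]=[CH2:10]` meets `C[NH:7][CH:9]1C[C:5]1=O` in the first reaction, and the drawing ends at `C/[N:7]=[CH:9]/C[C:5](=O)[CH2:10][NH2:11]`. `O=[C:8](O)[OH:13]` meets `C/[CH:6]=[C:3](\C)N` in the second reaction, and that drawing ends at `C[C@@H:6]([C:8](=O)O)[C@@:3](C)(N)[OH:13]`.

I read a scheme like these the way I read any route: what goes in, what gets cut, what gets joined, and what I have in hand at the end.

Look at the first reaction's imine partner. Its carbon, C10, carries two hydrogens and is double-bonded to N11, which carries one hydrogen. The other partner is a cyclopropanone: a three-membered ring of C5, C9 and one unlabelled methylene carbon, with C5 as the ketone carbon. C9 carries a methylamino group, whose nitrogen is N7, and H7 is the hydrogen on that nitrogen.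

Now follow the bonds. The ring opens at C5-C9, which breaks. C10-C5 forms, so the ketone carbon swaps a ring partner for the imine carbon. N7-H7 breaks and N11-H7 forms, which moves that hydrogen from one nitrogen to the other. C9-N7 rises to a double bond and C10-N11 drops to a single bond. Walk around the reacting atoms and they make a ring of six at the transition state: C5, C9, N7, H7, N11 and C10.

What comes out is an open chain. N7, still holding its methyl group, now belongs to an imine at C9. The unlabelled methylene links C9 to the ketone at C5, C10 is a methylene next to that ketone, and N11 is a primary amine. The three-membered ring is gone, and the imine function has changed places: it started between C10 and N11 and ends between C9 and N7.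

Turn to the second reaction. Carbonic acid is one partner: C8 carries a carbonyl oxygen, an unlabelled hydroxyl group and the hydroxyl group of O13. The other partner is an enamine: C3 carries a methyl group and an amino group and is double-bonded to C6, and C6 carries a methyl group and one hydrogen.

Here C8-O13 breaks. C6-C8 forms, C3-O13 forms, and C3-C6 drops to a single bond. O13 keeps its hydrogen, and the amino group on C3 is left alone in the drawing. The net move: O13 leaves C8 for C3, and C8 ends up on C6. The reacting atoms close a ring of four at the transition state: C6, C8, O13 and C3.

What comes out carries a carboxylic acid on C6, and C3 now holds a methyl group, an amino group and a hydroxyl group. The drawing marks C3 and C6 as stereocentres.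

Put the two drawings next to each other. Both build a new carbon-carbon bond, and in both a carbonyl carbon is the one that takes it. In both, the partner with the plain double bond gives that double bond up: carbon to nitrogen in the first reaction, carbon to carbon in the second. The first reaction opens a ring, and the second has no ring in any drawn structure. The first reaction ends with a new carbon-nitrogen double bond, while the second ends with a new carbon-oxygen single bond at the enamine carbon.

Going by where the bonds to hydrogen sit in the two drawings, in the first reaction a hydrogen is among the atoms whose bonds form or break, in the second reaction none is; both start from two molecules and end as one; the two are paired because their electronic barriers lie within 5.0 kcal/mol, their heavy atoms within three, they share no molecule and are not of one class.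

The level is ωB97M-V/def2-TZVP on geometries from B3LYP-D3(BJ)/def2-SVP in the gas phase throughout; each barrier is counted from the separated molecules. A frequency calculation at B3LYP-D3(BJ)/def2-SVP gives the zero-point and thermal terms; the temperature is 298.15 K.

The barrier of the first reaction, kind by kind, in kcal/mol: 31.7 (electronic energy), 32.4 (with zero-point energy), 31.4 (enthalpy), 44.4 (free energy, harmonic, 1 atm), 42.5 (free energy, low modes after Grimme, 1 M). For the second reaction, in kcal/mol: 28.8 in electronic energy, 29.5 with zero-point energy, 28.6 as an enthalpy, 42.7 as a free energy (harmonic, 1 atm), 40.8 as a free energy (low modes after Grimme, 1 M).

At 298.15 K a move of the standard state from 1 atm to 1 M takes 1.9 kcal/mol (RT ln 24.46) off both free-energy barriers: two molecules become one saddle point in each reaction. Apart from the standard state, the last step moves the first reaction's barrier by 0.0 and the second's by 0.0 kcal/mol: the low modes' treatment after Grimme.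

The first reaction's barrier is the higher in both: by 2.9 kcal/mol in electronic energy and by 1.7 kcal/mol in free energy (low modes after Grimme, 1 M), a gap narrower by 1.2 kcal/mol. Zero-point energy gives 0.0, the step to enthalpy -0.1, the step to free energy -1.1 and the last step 0.0 kcal/mol to the first reaction's barrier less the second's; a plus raises the first reaction's barrier against the second's. Of the four steps the step to free energy moves the gap most; in 42 of every 100 pairs of this kind (a hydrogen at the changing bonds in one reaction alone; both from two molecules to one) chosen as this one is, computed alike, in which one step leads at all, the same step leads. From enthalpy to free energy (harmonic, 1 atm) the second reaction's barrier shifts by +14.1 and the first reaction's by +13.0 kcal/mol; 1.1 kcal/mol lies between the two steps, and the higher one is the second reaction's. Of the first reaction's step of +13.0 kcal/mol from enthalpy to free energy (harmonic, 1 atm), translation gives +10.5, rotation +4.8, the vibrations -2.3 kcal/mol. Of the second reaction's step of +14.1 kcal/mol from enthalpy to free energy (harmonic, 1 atm), translation gives +10.9, rotation +5.7, the vibrations -2.5 kcal/mol. The gap between the two steps comes from the motion of whole molecules (translation and rotation), 1.3 kcal/mol; 0.2 kcal/mol of it is taken back by the vibrations; in 82 of 100 pairs of this kind in which this step leads the larger of the two differences comes from the motion of whole molecules. This pair's two zero-point steps are about the same; in 67 of 100 pairs of this kind the zero-point step is the lower where a hydrogen is among the atoms whose bonds form or break; this share is counted over all pairs of the kind, and asks only which zero-point step is the lower.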